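`C[Si](C)(C)[N:4]=[N+:2]=[N-:6].[CH2:3]=[CH2:7]`

Student: When somebody quotes the barrier for this azide adding to ethene, which number do they mean?

Tutor: Begin with the ring of five atoms in which the bonds change: N4, N2, N6, C7 and C3. The azide `C[Si](C)(C)[N:4]=[N+:2]=[N-:6]` carries its trimethylsilyl group on N4, N2 sits in the middle, and N6 is the free end. Ethene, `[CH2:3]=[CH2:7]`, brings C3 and C7. Two new bonds close the ring: N4-C3 forms and N6-C7 forms. As drawn, N4-N2 drops to a single bond and C3-C7 drops to a single bond, and the product is `C[Si](C)(C)[N:4]1[N:2]=[N:6][CH2:7][CH2:3]1`, a five-membered ring that still holds the silyl group on N4.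

That is all the drawings tell. They leave your question open, and it splits into several. How high is the saddle point above the two molecules? Does the answer depend on the level at which the energy is evaluated? Does a surrounding medium move it?

A number means nothing until its convention is fixed, and here energies are given in electronic energy at ωB97M-V/def2-TZVP//B3LYP-D3(BJ)/def2-SVP in the gas phase, unless something else is named, and a barrier is counted from the separated molecules. Under that convention the calculation finds a barrier of 22.1 kcal/mol in electronic energy above the separated molecules at ωB97M-V/def2-TZVP//B3LYP-D3(BJ)/def2-SVP in the gas phase.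

Now hold the geometries still and change only the way the energy is evaluated: keeping the structures of the saddle point and of the minima on both sides as B3LYP-D3(BJ)/def2-SVP gave them, the barrier in electronic energy above the separated molecules in the gas phase is 16.6 kcal/mol at B3LYP-D3(BJ)/def2-SVP, 20.1 kcal/mol at B3LYP-D3(BJ)/def2-TZVP, 16.0 kcal/mol at PBE0-D3(BJ)/def2-SVP, 20.3 kcal/mol at ωB97X-D/def2-SVP and 22.1 kcal/mol at ωB97M-V/def2-TZVP. These are five values for one and the same saddle point.

Each can be set against the level that produced the geometry. With the basis set exchanged, in electronic energy in the gas phase, the change from B3LYP-D3(BJ)/def2-SVP to B3LYP-D3(BJ)/def2-TZVP//B3LYP-D3(BJ)/def2-SVP raises the barrier, counted from the separated molecules, by 3.5 kcal/mol. With another functional, in electronic energy in the gas phase, the change from B3LYP-D3(BJ)/def2-SVP to PBE0-D3(BJ)/def2-SVP//B3LYP-D3(BJ)/def2-SVP moves the barrier, counted from the separated molecules, by 0.6 kcal/mol, which counts as about the same. With a third functional, in electronic energy in the gas phase, the change from B3LYP-D3(BJ)/def2-SVP to ωB97X-D/def2-SVP//B3LYP-D3(BJ)/def2-SVP raises the barrier, counted from the separated molecules, by 3.7 kcal/mol.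

The medium comes at the end. Going from the gas phase to a conductor-like polarizable continuum model of toluene at B3LYP-D3(BJ)/def2-SVP, in electronic energy, moves the barrier, counted from the separated molecules, by 0.7 kcal/mol, which counts as about the same. As for the other medium, going from the gas phase to a conductor-like polarizable continuum model of acetonitrile at B3LYP-D3(BJ)/def2-SVP, in electronic energy, raises the barrier, counted from the separated molecules, by 1.1 kcal/mol.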